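Step to keep for later: `CO[C@@H:3]1[C:4](=O)[CH:2]=[C:6]1C1CCCC1>>CO/[CH:3]=[C:6](\C1CCCC1)[CH:2]=[C:4]=O`. The forecaster thought of a single concerted event, a four-membered ring opening with no intermediate on the way.

As drawn, from left to right, this step is an electrocyclic ring opening of a cyclobutenone to a vinylketene.

First, what the drawing shows. The reactant has a four-membered ring carrying a methoxy group, a carbonyl oxygen and a cyclopentyl group. C3 bears the methoxy group and a hydrogen, C4 bears the carbonyl oxygen, and C6 bears the cyclopentyl group. Reading off the two sides: C4-C3 breaks, C6-C3 rises to a double bond, C4-C2 rises to a double bond, and C2-C6 drops to a single bond. On the right-hand side, C4 is left bound to C2 and the oxygen alone. The cyclopentyl ring is the same on both sides.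

The forecaster reasoned that the methoxy group should end up trans to the ketene fragment, so it should rotate outward. It argued that an outward lone-pair donor on C3 should ease the breaking of the bond. The forecaster judged the cyclopentyl group to be a plain alkyl group set apart from the breaking bond. It thought that group would change the electronics only a little. The forecaster thought the carbonyl at C4 should help as well, because the forming ketene would gain allene-type stabilization. The forecaster concluded that the barrier should sit somewhat below that of a parent cyclobutenone. The forecaster assumed a near-thermoneutral reaction, and it inferred a central transition state from that. It expected C4-C3 to be clearly stretched at that point, while it pictured the bond as still unsevered.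

Now the calculation. How far has the breaking bond stretched? The optimised structures have C4-C3 at 1.57 Å at the reactant end of the path and C4-C3 at 2.10 Å at the transition state. The forecast of 2.10 Å for C4-C3 came out exactly right, which counts as a hit.

Next, the two ends of that bond. Charges are IAO charges and bond orders are Wiberg bond orders in the IAO basis, at B3LYP-D3(BJ)/def2-SVP. The calculation has a charge of 0.35 e on C4 at the reactant end of the path and a charge of 0.35 e on C4 at the transition state. The other end carries a charge of 0.04 e on C3 at the reactant end of the path and a charge of -0.03 e on C3 at the transition state.

What about the ring bonds as a set? The breaking bond and its neighbour come as C4-C3 with a bond order of 0.41 and C4-C2 with a bond order of 1.35. The other two bonds of the ring come as C6-C3 with a bond order of 1.28 and C2-C6 with a bond order of 1.39. C4-C3 stands at 57% of its change in bond order. As for the position of the saddle point on the path, the blind forecast that the transition state would be central holds: this is a central transition state.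

Energies come at the end of these notes, under one convention: energies are given in electronic energy at ωB97M-V/def2-TZVP//B3LYP-D3(BJ)/def2-SVP in the gas phase, unless something else is named, and a barrier is counted from the reactant at its lowest located minimum. The step as a whole comes with a reaction energy of 1.7 kcal/mol in electronic energy between the separate, relaxed molecules of the two sides at ωB97M-V/def2-TZVP//B3LYP-D3(BJ)/def2-SVP in the gas phase.

What does the medium do to the climb? Going from the gas phase to the SMD (solvation model based on density) continuum model of toluene at B3LYP-D3(BJ)/def2-SVP, in electronic energy, moves the barrier, counted from the reactant at its lowest located minimum, by 0.5 kcal/mol, which counts as about the same. Going from the gas phase to the SMD (solvation model based on density) continuum model of acetonitrile at B3LYP-D3(BJ)/def2-SVP, in electronic energy, moves the barrier, counted from the reactant at its lowest located minimum, by 0.7 kcal/mol, which counts as about the same.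

How high is the barrier itself? With the saddle point and the minima on both sides kept as optimised at B3LYP-D3(BJ)/def2-SVP, the barrier in electronic energy above the reactant at its lowest located minimum in the gas phase comes to 23.7 kcal/mol at B3LYP-D3(BJ)/def2-SVP, 21.7 kcal/mol at B3LYP-D3(BJ)/def2-TZVP, 25.8 kcal/mol at M06-2X/def2-TZVP, 28.3 kcal/mol at ωB97X-D/def2-SVP and 26.6 kcal/mol at ωB97M-V/def2-TZVP. The blind forecast of 25.0 kcal/mol for the barrier in electronic energy above the reactant at its lowest located minimum at ωB97M-V/def2-TZVP//B3LYP-D3(BJ)/def2-SVP in the gas phase came out 1.6 kcal/mol too low, which counts as a hit.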